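`C[C:1]#[N+:7][O-:5].O=[N+]([O-])/[CH:4]=[CH:6]/C1CC1`

A methyl group sits on C1 of the nitrile oxide `CC#[N+][O-]`, and a nitro group sits on C4 of the nitroalkene `O=[N+]([O-])/[CH:4]=[CH:6]/C1CC1`, whose other alkene carbon, C6, carries a cyclopropyl group. Each of these two alkene carbons also bears one hydrogen. The cyclopropyl group is a ring of three carbon atoms, and it stays intact throughout the reaction. With labels, the nitrile oxide is `C[C:1]#[N+:7][O-:5]`: C1 is triple-bonded to N7, N7 carries a formal positive charge, and O5, bonded to N7, carries a formal negative charge. The nitroalkene with its labels is `O=[N+]([O-])/[CH:4]=[CH:6]/C1CC1`: C4 and C6 are joined by a double bond, and the nitrogen of the nitro group is bonded directly to C4. The whole change is written `C[C:1]#[N+:7][O-:5].O=[N+]([O-])/[CH:4]=[CH:6]/C1CC1>>C[C:1]1=[N:7][O:5][C@H:4]([N+](=O)[O-])[C@H:6]1C1CC1`. The two molecules join at both ends of the chain C1, N7, O5: C1-C6 forms at the carbon bearing the cyclopropyl group, and O5-C4 forms at the carbon bearing the nitro group. In the same step, C1-N7 drops to a double bond and C6-C4 drops to a single bond. The reacting atoms form a ring of five atoms at the transition state. The product is `C[C:1]1=[N:7][O:5][C@H:4]([N+](=O)[O-])[C@H:6]1C1CC1`. Its ring runs C1, N7, O5, C4, C6 and back to C1. The methyl group stays on C1, which is double-bonded to N7 and lies next to C6 in the ring. The nitro group stays on C4, which is bonded to the ring oxygen O5. The cyclopropyl group stays on C6, and C4 and C6 each keep one hydrogen. Both of these carbons are drawn as stereocentres in the product.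

As drawn, this reaction is a 1,3-dipolar cycloaddition of a nitrile oxide to an alkene; a card of that class is counted over 40 such reactions that we have computed ourselves, each with a path that joins its two ends; all of them pair a nitrile oxide with an (E)-1,2-disubstituted alkene, come from parent structures in which the group on the nitrile oxide's carbon and the (E) group on the beta carbon of the nitroalkene are varied, and have 10 to 12 non-hydrogen atoms in all. The level is ωB97M-V/def2-TZVP//B3LYP-D3(BJ)/def2-SVP in the gas phase, the energies are electronic, and a barrier counts from the separated molecules. The card's barriers have a median of 12.3 kcal/mol; eight of ten lie between 8.7 kcal/mol and 15.9 kcal/mol. How far such an estimate carries, the members show: left out in turn and given the median of the others, they are missed by 3.2 kcal/mol on the mean; for 22% of them the estimate lies within two kcal/mol. The card's estimate for this reaction, made without it, comes to 11.7 kcal/mol. The calculation gives a barrier of 14.8 kcal/mol. This barrier lies inside the span in which eight of ten of the card's barriers lie. At 3.1 kcal/mol too low, the estimate's miss is about as large as the card's mean error of 3.2 kcal/mol. At the saddle point, for C1-C6 the card's middle eight tenths run from 2.09 Å to 2.25 Å, the card's estimate is 2.19 Å, the calculated length 2.10 Å; for O5-C4 the card's middle eight tenths run from 2.24 Å to 2.38 Å, the card's estimate is 2.31 Å, the calculated length 2.29 Å. As judged by how far its bonds have changed, the saddle point is early.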